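We begin with the ring of six atoms in which the bonds change, and we draw the reaction for the ethyl member: `CC[c:2]1o[cH:1][cH:9][cH:3]1.FC[CH:7]=[O:5]>>CC[C@@:2]12O[C@@H:1]([CH:9]=[CH:3]1)[O:5][C@@H:7]2CF`. Walking round that ring, we pass C2, C3, C9 and C1 of the furan, then O5 and C7 of the aldehyde. Two bonds form, C2-C7 and C1-O5. On the board, C3-C9 rises to a double bond. C2-C3 drops to a single bond, C9-C1 drops to a single bond and C7-O5 drops to a single bond.

Now we make one change. The ethyl group on C2 gives way to a phenyl group, and the furan partner becomes `c1ccc(-[c:2]2[cH:3][cH:9][cH:1]o2)cc1`, with the aldehyde left as it was. C2 is the carbon that takes on the new bond to C7, so the group stands directly on a reacting atom. What does this swap do to the barrier? What happens at C2-C7, right beside the group? And what happens at C1-O5, at the other carbon bonded to the ring oxygen?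

Let us fix our conventions for the energies: the level is ωB97M-V/def2-TZVP//B3LYP-D3(BJ)/def2-SVP in the gas phase, the energies are given in electronic energy and a barrier is counted from the separated molecules, unless something else is named. Each member's transition state is the exo one; the endo paths are not compared here. Turning to the swap itself, from the ethyl member to the phenyl member the barrier in electronic energy above the separated molecules at ωB97M-V/def2-TZVP//B3LYP-D3(BJ)/def2-SVP in the gas phase goes up by 1.6 kcal/mol, from 21.7 kcal/mol to 23.3 kcal/mol.

Now we look at the two saddle points, one member at a time. The ethyl member shows 1.91 Å for C2-C7 and 2.00 Å for C1-O5 at the transition state of the ethyl member, and the phenyl member has 1.93 Å for C2-C7 and 1.92 Å for C1-O5 at the transition state of the phenyl member. We also want to talk about progress along each bond, and for that, bond orders are Wiberg bond orders in the IAO basis, at B3LYP-D3(BJ)/def2-SVP. How do the two members compare at C2-C7, the bond at the carbon that carries the group, and how far have the forming bonds come on average? The two members are about the same in the C2-C7 distance and the mean share of their change in bond order that the two forming bonds have made, all at the transition state.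

What about C1-O5, at the other end of the ring? C1-O5 at the transition state of the ethyl member, 2.00 Å, is longer than that bond at the transition state of the phenyl member, 1.92 Å. How evenly do the two forming bonds change? Here the synchronicity at the transition state of the phenyl member, 0.87, is larger than that at the transition state of the ethyl member, 0.80. Where does each saddle point stand on its path? The transition state is central in both members. And where does each step end? The reaction energy in electronic energy between the separate, relaxed molecules of the two sides at ωB97M-V/def2-TZVP//B3LYP-D3(BJ)/def2-SVP in the gas phase for the ethyl member, -2.5 kcal/mol, is lower than that for the phenyl member, 0.8 kcal/mol.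

Which distance at the transition state goes along with the barrier in this pair?

In this pair the lower barrier in electronic energy above the separated molecules at ωB97M-V/def2-TZVP//B3LYP-D3(BJ)/def2-SVP in the gas phase goes with the longer C1-O5 distance at the transition state.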